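`COC(=O)[C:8](C#N)=[N+:5]=[N-:9].C[C:6]#[C:7]C=O`

Five atoms make up the ring in which everything happens: C8, N5 and N9 from one molecule, C6 and C7 from the other. The first molecule is `COC(=O)[C:8](C#N)=[N+:5]=[N-:9]`, in which C8 carries a methyl ester group and a cyano group and is joined through N5 to the terminal N9. The second is `C[C:6]#[C:7]C=O`, an alkyne with a methyl group on C6 and an aldehyde group on C7.

What must happen to reach the product `COC(=O)[C@:8]1(C#N)[N:5]=[N:9][C:7](C=O)=[C:6]1C`? C8-C6 forms and N9-C7 forms, and these two new bonds close a five-membered ring. Within the drawn structures C8-N5 drops to a single bond, and the triple bond C6-C7 is drawn as a double bond in the product. C8 ends up with four different neighbours: the ester group, the cyano group, N5 and C6.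

That leaves several things open. How does the path run from one end to the other? Where on it does the transition state lie? How high is the barrier? And where does each of the two new bonds stand at given points along the way?

Two conventions are needed to speak about any of this. On the bonds, by bond order is meant the Wiberg bond order in the IAO basis, by charge the IAO charge. On the energies, the level is B3LYP-D3(BJ)/def2-SVP in the gas phase and the energies are given in electronic energy, unless something else is named; a barrier is counted from the complex of the two partners.

The shape of the path comes before its details, and in the calculation the path runs in one stage.

Now to the reactant side of the path, where the things to look at are the two gaps across which the new bonds are to close, from C8 to C6 and from N9 to C7. The computed path shows that at 27% of the stretch of the path in which the bonds change the electronic energy at B3LYP-D3(BJ)/def2-SVP in the gas phase is 24.9 kcal/mol above the complex of the two partners, with C8-C6 at 2.31 Å (bond order 0.21), N9-C7 at 2.28 Å (0.20).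

Where is the top of the path? The calculation finds that the transition state comes at 37% of the stretch of the path in which the bonds change. How does that place look when it is set against the progress of the bonds themselves? Here judged by how far the bond changes have come, the transition state is early.

How high is that top? The climb comes out as a 26.0 kcal/mol barrier in electronic energy above the complex of the two partners at B3LYP-D3(BJ)/def2-SVP in the gas phase. A single-point energy on the same geometries yields a 27.5 kcal/mol barrier in electronic energy above the complex of the two partners at ωB97M-V/def2-TZVP//B3LYP-D3(BJ)/def2-SVP in the gas phase.

Does each of the two new bonds have a point at which its change can be marked? For the carbon-carbon bond, C8-C6 reaches half of its change at 49% of the stretch of the path in which the bonds change. For the nitrogen-carbon bond, N9-C7 reaches half of its change at 56% of that stretch.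

What remains is the product side of the path. The same two distances are the thing to watch there, along with the energy relative to the starting complex, and on that side at 73% of the stretch of the path in which the bonds change the electronic energy at B3LYP-D3(BJ)/def2-SVP in the gas phase is 6.8 kcal/mol above the complex of the two partners, with C8-C6 at 1.74 Å (bond order 0.80), N9-C7 at 1.83 Å (0.74).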